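The bonds that have to be made and broken carry the atom labels of the reaction as drawn, `O=[c:3]1[o:5][n:1][c:4](-[c:7]2cccc(-c3ccc(F)cc3)c2)[o:8]1>>O=[C:3]=[O:5].Fc1ccc(-c2ccc[c:7]([N:1]=[C:4]=[O:8])c2)cc1`. As drawn, from left to right, this step is a loss of carbon dioxide from a dioxazolone to an isocyanate (the Lossen type). On the product side C7-N1 is the one new bond, and C7-C4, N1-O5 and C3-O8 are gone. The left side is a single molecule, `O=[c:3]1[o:5][n:1][c:4](-[c:7]2cccc(-c3ccc(F)cc3)c2)[o:8]1`, whose heterocycle has five ring atoms. Its ring runs from C3 through O5, N1 and C4 to O8, and O8 is bonded back to C3. C3 is a carbonyl carbon: it bears an exocyclic oxygen that has no label, and its two ring partners are the oxygens O5 and O8. C4 has a double bond to N1, and its third partner, besides N1 and O8, is C7. C7 is a carbon of a benzene ring. Meta to C7 in that ring stands a second benzene ring, which carries a fluorine para to the link between the two rings. The right side holds two molecules. One is `O=[C:3]=[O:5]`, built from C3, O5 and the oxygen without a label; in it O5-C3 rises to a double bond. The other is `[O:8]=[C:4]=[N:1][c:7]1cccc(-c2ccc(F)cc2)c1`, where the nitrogen N1 stands on the benzene ring and has a double bond to C4; in it C4-O8 rises to a double bond. On this side C4 has N1 and O8 as its two partners, O5 is bonded to C3 alone, and O8 to C4 alone. Neither side carries a formal charge. Both levels are run on one set of geometries, from B3LYP-D3(BJ)/def2-SVP; each reaction energy is taken between the separate, relaxed molecules of the two sides; the comparison is of electronic energies in the gas phase. For this step the calculation gives a reaction energy of -41.0 kcal/mol at B3LYP-D3(BJ)/def2-SVP and of -38.0 kcal/mol at ωB97M-V/def2-TZVP: the reaction energy shifts by +3.0 kcal/mol. Among the 256 steps counted for this class, the median shift is +3.1 kcal/mol, with eight of ten between +2.8 kcal/mol and +3.5 kcal/mol; among those counted, this step lies inside that span. As to a further step of the class, the reaction energy at ωB97M-V/def2-TZVP is estimated as the one at B3LYP-D3(BJ)/def2-SVP plus 3.1 kcal/mol, usually to within 0.4 kcal/mol, that span's farthest reach from its median; the margin tells how well the one level can stand in for the other in this class, not how accurate either is. On this step: -41.0 kcal/mol plus 3.1 kcal/mol gives -37.9 kcal/mol, against -38.0 kcal/mol at ωB97M-V/def2-TZVP, a gap of 0.1 kcal/mol, inside the margin.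

How often such an estimate holds was counted on some computed cases of the class; for further cases it may hold less often.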